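A: The very first thought went to the two structures: `CCC(=O)[N:4]=[S@@:5](C)[CH2:7][C:6](C)=[CH2:9]>>CCC(=O)[N:4]([CH2:9][C:6](C)=[CH2:7])[S:5]C`.

B: What does that step amount to?

A: As drawn, from left to right, this step is a [2,3] rearrangement of an allyl sulfilimine to an N-allyl sulfenamide.

B: Then start with the nitrogen end. What did the forecaster make of it?

A: The forecaster reasoned that the acyl group on N4 would withdraw electron density by conjugation. That should make nitrogen a weaker nucleophile toward C9 and raise the barrier somewhat.

B: Was anything expected to pull the other way?

A: The forecaster thought the methyl on C6 should stabilize the developing double bond and the partial positive character at C6, but was mistaken to put that charge there, since an allyl unit carries it on the end carbons, here C7 and C9. The forecaster expected the polar nitrogen-sulfur ylide bond to give way to a neutral sulfenamide as well, and that change should make the step exothermic.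

B: Where did those two sides leave the barrier?

A: The forecaster judged that these opposing influences would fix its height between them.

B: And what was expected of the two bonds at the saddle point?

A: The forecaster expected C7-S5 to be long and soft, stretched well beyond its equilibrium length. The forecaster reasoned that C9-N4 should be the shorter of the two, with the smaller nitrogen forming its bond over a shorter distance.

B: What overall look would that give the transition state?

A: The forecaster assumed that breaking and forming would be about equally complete. The forecaster concluded that the transition state would be central.

B: Now to the calculation. What characterises the saddle point?

A: The optimised structure carries a single imaginary frequency of 235i cm-1.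

B: Take the bond that breaks.

A: The computed path has C7-S5 measuring 1.87 Å at the reactant end of the path, and the saddle point has C7-S5 measuring 2.54 Å at the transition state. The forecast of 2.35 Å for C7-S5 came out 0.19 Å too short.

B: And the bond that forms?

A: Here the path ends with C9-N4 measuring 1.47 Å at the product end of the path, and the saddle point has C9-N4 measuring 2.28 Å at the transition state. The forecast of 2.15 Å for C9-N4 came out 0.13 Å too short, which counts as a hit.

B: What moves in the imaginary mode?

A: Of the stretching of the two forming and breaking bonds in the imaginary mode, C9-N4 makes up 71%.

B: How far has each bond come?

A: The bond orders are of Wiberg's kind, in the IAO basis and the charges are IAO charges, at B3LYP-D3(BJ)/def2-SVP. On that scale the saddle point has C9-N4 with a bond order of 0.29 at the transition state and C7-S5 with a bond order of 0.31. Within the allyl frame it has C6-C7 with a bond order of 1.45 and C9-C6 with a bond order of 1.46. C9-N4 has made 29% of its change in bond order, and C7-S5 has made 64% of its change in bond order. Breaking is thus further along than forming, against the forecaster's guess that the two would be about equally complete. The two forming and breaking bonds have made 47% of their change in bond order on average. The blind forecast that the transition state would be central holds: this is a central transition state.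

B: Which of the two bonds moves ahead?

A: At the transition state, C9-N4 is less advanced than C7-S5, and along the path C7-S5 changes before C9-N4. The path has a single stage.

B: What happens on the two heteroatoms meanwhile?

A: On sulfur the calculation sets S5 with a charge of 0.86 e at the reactant end of the path beside S5 with a charge of 0.52 e at the transition state. On nitrogen it sets N4 with a charge of -0.70 e at the reactant end of the path beside N4 with a charge of -0.56 e at the transition state.

B: That leaves the energies. How are they counted?

A: In what comes next, energies are given in electronic energy at ωB97M-V/def2-TZVP//B3LYP-D3(BJ)/def2-SVP in the gas phase and a barrier is counted from the reactant at its lowest located minimum, unless something else is named. The step as a whole comes to a -22.0 kcal/mol reaction energy at ωB97M-V/def2-TZVP//B3LYP-D3(BJ)/def2-SVP in the gas phase, in electronic energy, between the reactant and the product, each at its lowest located minimum.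

B: And how high is the climb to the saddle point?

A: With the saddle point and the minima on both sides kept as optimised at B3LYP-D3(BJ)/def2-SVP, the barrier in electronic energy above the reactant at its lowest located minimum in the gas phase comes to 14.1 kcal/mol at B3LYP-D3(BJ)/def2-SVP, 14.1 kcal/mol at B3LYP-D3(BJ)/6-31G(d), 23.8 kcal/mol at M06-2X/def2-TZVP, 24.9 kcal/mol at ωB97X-D/def2-TZVP and 24.7 kcal/mol at ωB97M-V/def2-TZVP. The blind forecast of 21.0 kcal/mol for the barrier in electronic energy above the reactant at its lowest located minimum at ωB97M-V/def2-TZVP//B3LYP-D3(BJ)/def2-SVP in the gas phase came out 3.7 kcal/mol too low.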